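The question is this: for the step `C[C:6](Cl)=[C:9]=O.COC(=O)OC[CH:3]=[O:1]>>COC(=O)OC[C@@H:3]1[C@:6](C)(Cl)[C:9](=O)[O:1]1`, how high is the barrier, and how far does that number differ from one level of theory to another?

In `C[C:6](Cl)=[C:9]=O`, C6 carries a chlorine atom and a methyl group and is double-bonded to C9, and C9 is in turn double-bonded to its own oxygen. In `COC(=O)OC[CH:3]=[O:1]`, C3 carries one hydrogen and a methylene group and is double-bonded to O1; the oxygen on that methylene group leads on to a methoxycarbonyl group. Two bonds form: C6-C3 and C9-O1. C6-C9 drops to a single bond, and C3-O1 drops to a single bond. The drawn product holds a four-membered ring of three carbons and one oxygen. In `COC(=O)OC[C@@H:3]1[C@:6](C)(Cl)[C:9](=O)[O:1]1`, C6 keeps its chlorine atom and methyl group, C3 keeps its hydrogen and the methylene side chain, and C9 keeps its carbonyl oxygen.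

The saddle point and the minima on both sides were optimised at B3LYP-D3(BJ)/def2-SVP in gas phase, and every other level is a single point on those geometries. Two things are open. What does going to each of the other levels do to the barrier? And how high is the barrier at each of them? For all that comes next, energies are given in electronic energy at B3LYP-D3(BJ)/def2-SVP in the gas phase, unless something else is named, and a barrier is counted from the separated molecules.

Begin with a change of basis set and the dispersion term at once: in electronic energy in the gas phase, the change from B3LYP-D3(BJ)/def2-SVP to B3LYP/6-31G(d)//B3LYP-D3(BJ)/def2-SVP raises the barrier, counted from the separated molecules, by 6.1 kcal/mol. Next, with the basis set of the geometry's own level kept, at B3LYP-D3(BJ)/def2-SVP, in electronic energy, the D3(BJ) dispersion term lowers the barrier, counted from the separated molecules, by 5.7 kcal/mol. Then comes another functional with another basis set: in electronic energy in the gas phase, the change from B3LYP-D3(BJ)/def2-SVP to PBE0-D3(BJ)/def2-TZVP//B3LYP-D3(BJ)/def2-SVP moves the barrier, counted from the separated molecules, by 0.5 kcal/mol, which counts as about the same. The last single point changes both of these again: in electronic energy in the gas phase, the change from B3LYP-D3(BJ)/def2-SVP to ωB97X-D/def2-TZVP//B3LYP-D3(BJ)/def2-SVP raises the barrier, counted from the separated molecules, by 7.7 kcal/mol.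

Now the barriers themselves, in the same order of levels. With the saddle point and the minima on both sides kept as optimised at B3LYP-D3(BJ)/def2-SVP, the barrier in electronic energy above the separated molecules in the gas phase comes to 18.4 kcal/mol at B3LYP-D3(BJ)/def2-SVP, 24.5 kcal/mol at B3LYP/6-31G(d), 24.2 kcal/mol at B3LYP/def2-SVP, 18.9 kcal/mol at PBE0-D3(BJ)/def2-TZVP and 26.1 kcal/mol at ωB97X-D/def2-TZVP.

What of the reaction energy, from the separated reactants to the product? At the level of the geometry, the step has a reaction energy of -39.8 kcal/mol in electronic energy between the separate, relaxed molecules of the two sides at B3LYP-D3(BJ)/def2-SVP in the gas phase. The calculation next offers a reaction energy of -34.4 kcal/mol in electronic energy between the separate, relaxed molecules of the two sides at B3LYP/6-31G(d)//B3LYP-D3(BJ)/def2-SVP in the gas phase. Beside it stands a reaction energy of -33.9 kcal/mol in electronic energy between the separate, relaxed molecules of the two sides at B3LYP/def2-SVP//B3LYP-D3(BJ)/def2-SVP in the gas phase. The fourth entry is a reaction energy of -42.8 kcal/mol in electronic energy between the separate, relaxed molecules of the two sides at PBE0-D3(BJ)/def2-TZVP//B3LYP-D3(BJ)/def2-SVP in the gas phase. The fifth is a reaction energy of -38.9 kcal/mol in electronic energy between the separate, relaxed molecules of the two sides at ωB97X-D/def2-TZVP//B3LYP-D3(BJ)/def2-SVP in the gas phase.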